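Question: for the transfer of two hydrogen atoms in `[H]/[O+:7]=[C-:9]\C.C[CH:8](N)[OH:6]>>C[C:8](N)=[O:6].C[CH2:9][OH:7]`, what would one forecast from the structures alone, what does the calculation give, and how does each guess come out?

The forecaster could see the drawn structures, the list of bonds that change, and the level and medium of the calculation. It could see no energy, no length and no bond order. To fix the names, partner A is `[H]/[O+:7]=[C-:9]\C`, which bears O7 and C9, and partner B is `C[CH:8](N)[OH:6]`, which bears H6, H8, O6 and C8. On paper, four bonds to hydrogen are at stake. C9-H6 forms and C9-H8 forms, while H6-O6 breaks and H8-C8 breaks. The reacting atoms C9, H6, O6, C8 and H8 make up a ring of five atoms at the transition state. On the product side stand `CC(N)=O` and `CCO`.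

The forecaster pictured C9 as a carbene carbon with a filled lone pair and an empty orbital. It reasoned that H6 would move as a proton onto the lone pair, and that H8 would move as a hydride into the empty orbital. The forecaster argued that the amino group and the oxygen on C8 should push the hydride out, and that the lone pair on C9 should pull the proton. The two transfers were expected to help each other, since the oxygen giving up its proton should become a stronger donor into the new carbonyl group. The forecaster held that the step should release much energy, since a carbene would become a saturated alcohol and partner B would become an amide. From this drive and the electronic match it expected an easy climb. It inferred that the saddle point should look like the reactants. The bond from O6 to H6 was therefore expected to be stretched only slightly there, and the new bond from C9 to H6 was expected to be still long.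

Now the calculation, geometry before energy. The saddle point shows C9-H8 at 1.60 Å and C9-H6 at 1.44 Å and H8-C8 at 1.25 Å and H6-O6 at 1.17 Å at the transition state. For reference, the calculation gives H6-O6 at 0.98 Å at the reactant end of the path and C9-H6 at 1.10 Å at the product end of the path. How far have the bonds changed at that point? A word on the measures used: the bond orders are of Wiberg's kind, in the IAO basis and the charges are IAO charges, at B3LYP-D3(BJ)/def2-SVP. On that measure, the four forming and breaking bonds have made 35% of their change in bond order on average at the transition state. For the hydrogen that leaves oxygen, at the transition state, H6-O6 and C9-H6 are about equally far along. For the hydrogen that leaves carbon, H8-C8 and C9-H8 are about equally far along at the transition state. As for the course of the whole step, along the path the bonds change in one stage.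

The height of the saddle point needs a convention: barriers are counted from the separated molecules; unless something else is named they are given in electronic energy, in the gas phase, at ωB97M-V/def2-TZVP//B3LYP-D3(BJ)/def2-SVP. The calculation gives a barrier of 13.0 kcal/mol in electronic energy above the separated molecules at ωB97M-V/def2-TZVP//B3LYP-D3(BJ)/def2-SVP in the gas phase. For the two sides of the equation it gives a reaction energy of -69.3 kcal/mol in electronic energy between the separate, relaxed molecules of the two sides at ωB97M-V/def2-TZVP//B3LYP-D3(BJ)/def2-SVP in the gas phase.

The verdicts come guess by guess. On the energy, the blind forecast of 14.0 kcal/mol for the barrier in electronic energy above the separated molecules at ωB97M-V/def2-TZVP//B3LYP-D3(BJ)/def2-SVP in the gas phase came out 1.0 kcal/mol too high, which counts as a hit. On the place of the saddle point along the path, the blind forecast that the transition state would be early holds: the saddle point is early. On the new bond to carbon, the blind forecast of 1.45 Å for C9-H6 at the transition state came out 0.01 Å too long, which counts as a hit. On the bond to oxygen, the forecast of 1.08 Å for H6-O6 came out 0.09 Å too short, which counts as a hit.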